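The bonds to be made and broken read straight off the drawing: `CC(C)[N:3]=[N+:4]=[N-:1].C[C:6]1=[CH:5]C1>>CC(C)[N:3]1[N:4]=[N:1][C@@:6]2(C)C[C@@H:5]12`. Two bonds form, N3-C5 and N1-C6. Nothing breaks outright: no atom leaves, and every atom of both molecules ends up in the one product. What changes beyond that is bond order: N3-N4 drops to a single bond, and C5-C6 drops to a single bond. N4-N1 is drawn as a double bond on both sides of the arrow, so the drawing alone gives it no change. On the left the azide carries a formal plus on N4 and a formal minus on N1; on the right both formal charges are gone.

The azide is a chain of three nitrogens, N3, N4 and N1, with an isopropyl group on N3. The other molecule is a three-membered ring of C5, C6 and a methylene carbon, with a methyl group on C6 and a hydrogen on C5. The two ends of the azide chain go to the two carbons of the ring double bond: N3, the end with the isopropyl group, joins C5, the carbon with the hydrogen, and N1, the bare end, joins C6, the carbon with the methyl group. The product has a five-membered ring of N3, N4, N1, C6 and C5. The three-membered ring is still there, and C5-C6 is the bond the two rings share. At the saddle point the reacting atoms form a ring of five atoms.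

Each number in a solvent rests on single points at the gas-phase geometries, in electronic energy at B3LYP-D3(BJ)/def2-SVP, and is set against the gas phase; the barrier is counted from the complex of the two partners; up to 0.5 kcal/mol counts as about the same. The calculation finds a barrier of 14.6 kcal/mol in the gas phase for this step. Acetonitrile raises the barrier by 0.6 kcal/mol in the conductor-like model and raises it by 0.5 kcal/mol in SMD: the second counts as about the same as in the gas phase. N3 keeps its isopropyl group from start to end of this step, and C6 keeps its methyl group. Toluene raises the barrier by 0.4 kcal/mol in the conductor-like model and raises it by 0.2 kcal/mol in SMD: both count as about the same as in the gas phase. Between the two solvents in the conductor-like model the barrier differs by 0.2 kcal/mol, which counts as about the same. By charge is meant the IAO charge. The labelled atoms are the three azide nitrogens N3, N4 and N1 and the ring carbons C5 and C6; at them N3-C5 and N1-C6 form, N3-N4 and C5-C6 each drops to a single bond, and N4-N1 is drawn double on both sides. At the transition state the labelled atoms bear 0.29 e less charge, signs aside, than at the reactant end of the path. Of every 100 steps computed alike whose labelled atoms bear over 0.10 e less charge, signs aside, at the transition state, acetonitrile in the conductor-like model lowers the barrier in 31, leaves it about the same in 36 and raises it in 33: this step is one of the 33 with the higher barrier; in SMD acetonitrile leaves this step's barrier about the same.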